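The question is which bonds change in `Clc1ccc([CH:8]=[N+:6]=[N-:4])cc1.CS[CH:9]=[CH2:7]>>CS[C@H:9]1[N:4]=[N:6][C@H:8](c2ccc(Cl)cc2)[CH2:7]1` and how high the barrier of this step stands in each setting of the calculation.

On the left, C8 carries one hydrogen and a para-chlorophenyl ring, and it is the carbon end of a diazo unit. C8 is doubly bonded to N6 and N6 is doubly bonded to the terminal N4, with a formal positive charge on N6 and a formal negative charge on N4. In the partner, a methylthio group sits on C9, which bears one hydrogen and is doubly bonded to the methylene end C7.

The unit C8, N6, N4 has two open ends, and the partner offers the two carbons of its double bond, so a ring can close end to end. The product as drawn shows which ends meet: C7 is joined to C8, the carbon with the aryl ring, and C9, the carbon with the sulfur, is joined to N4. C8-C7 is one new bond and N4-C9 is the other, so two bonds form. C8-N6 drops to a single bond, and C7-C9 drops to a single bond. The drawn five-membered ring runs C9, N4, N6, C8, C7 and carries no formal charges. Its two substituted carbons flank the nitrogen pair, with the methylene C7 between them on the other side of the ring. C8 and C9 each end up with four different groups, so both are stereocentres. No bond to sulfur or to chlorine changes. At the saddle point the reacting atoms form a ring of five atoms.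

How high is the barrier to this ring closure?

No structure was relaxed in a solvent: each number there rests on single points at the gas-phase geometries and is set against the gas phase; energies are electronic, at B3LYP-D3(BJ)/def2-SVP, the barrier counted from the complex of the two partners; 0.5 kcal/mol or less counts as about the same.

The calculation gives this step a barrier of 18.6 kcal/mol in the gas phase.

The conductor-like model leaves the barrier unchanged to the tenth of a kcal/mol in acetonitrile and leaves it unchanged to the tenth of a kcal/mol in toluene: both count as about the same as in the gas phase.

SMD lowers the barrier by 0.4 kcal/mol in acetonitrile and lowers it by 0.4 kcal/mol in toluene: both count as about the same as in the gas phase.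

For each solvent the two continuum models, the conductor-like one and SMD, give barriers within 0.5 kcal/mol of each other.

Charges are IAO charges.

The labelled atoms are C8 with its aryl ring, N6 and N4 of the diazo unit, C9 with its methylthio group, and the methylene carbon C7: C8-C7 and N4-C9 are the new bonds, and C8-N6 and C7-C9 each drop to a single bond, while N4-N6 is drawn double on both sides.

At the transition state the labelled atoms bear 0.24 e less charge, signs aside, than at the reactant end of the path.

Of every 100 steps computed alike whose labelled atoms bear over 0.10 e less charge, signs aside, at the transition state, acetonitrile in the conductor-like model lowers the barrier in 31, leaves it about the same in 36 and raises it in 33: this step is one of the 36 with about the same barrier; in SMD acetonitrile leaves this step's barrier about the same.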